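On first sight of the structures, the forecaster judged that the two carbon ends of the dipole were unequal. The step in question is `C/[N+:3]([CH2-:1])=[CH:8]/[C:2](C)=O.C/[CH:7]=[CH:6]\C(F)(F)F>>C[N:3]1[CH2:1][C@@H:7](C)[C@@H:6](C(F)(F)F)[C@H:8]1[C:2](C)=O`. The step drawn here, read from left to right, is a 1,3-dipolar cycloaddition of an azomethine ylide to an alkene. Partner A is `[CH2-:1]/[N+:3](C)=[CH:8]\[C:2](C)=O`, which bears C1, C2, N3 and C8, and partner B is `C/[CH:7]=[CH:6]\C(F)(F)F`, which bears C6 and C7.

Reading the drawing, C1 is a methylene end on N3 with the negative charge drawn on it. C8 is the other end, joined to N3 by the double bond and carrying the acetyl group through C2. On partner B the double bond joins C7, which carries a methyl group, to C6, which carries the trifluoromethyl group. Two new bonds are needed, C1-C7 and C8-C6. The drawn product is a five-membered ring holding one nitrogen.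

The forecaster reasoned that C1 would act as the carbanion-like end of partner A. It reasoned that the acetyl group on C8 would stabilise that end and make it a weaker attacker. The forecaster argued that the trifluoromethyl group would pull density out of the alkene and mark C7 as the site of attack, much as in a conjugate addition. Those two leanings should match, with C1 reaching for C7 in a short contact and C8-C6 staying long. The forecaster thought that additions of this sort should run easily. It judged that the stabilised dipole and the only moderately activated alkene would push the cost up from what a strongly activated partner would need. The forecaster inferred an early transition state from forming bonds expected to stay long and partners expected to be only slightly pyramidalised.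

Now the optimised transition state, a true saddle point with a single imaginary frequency of 330i cm-1. Start with the methylene end of partner A: the structure has C1-C7 at 2.24 Å at the transition state, and the forecast of 2.20 Å for C1-C7 turned out 0.04 Å too short, which counts as a hit. The contact at the acetyl-bearing end stands at C8-C6 at 2.54 Å, and the forecast of 2.50 Å for C8-C6 turned out 0.04 Å too short, which counts as a hit. In the finished ring the calculation has C1-C7 at 1.56 Å at the product end of the path and C8-C6 at 1.56 Å.

Energies need a stated footing, and here the level is M06-2X/def2-TZVP//B3LYP-D3(BJ)/def2-SVP in the gas phase, the energies are given in enthalpy and a barrier is counted from the complex of the two partners, unless something else is named. The transition state computed for this step is the exo one. Getting each partner into its transition-state shape has a price. Partner A takes 10.2 kcal/mol of electronic energy to distort partner A into its transition-state shape at B3LYP-D3(BJ)/def2-SVP in the gas phase. Partner B takes 9.0 kcal/mol of electronic energy to distort partner B into its transition-state shape at B3LYP-D3(BJ)/def2-SVP in the gas phase. Against that price stands an electronic interaction energy of -20.1 kcal/mol between the two distorted partners at the transition state at B3LYP-D3(BJ)/def2-SVP in the gas phase. The height of the saddle point comes out as a barrier of 11.7 kcal/mol in enthalpy above the complex of the two partners at M06-2X/def2-TZVP//B3LYP-D3(BJ)/def2-SVP in the gas phase. The blind forecast of 15.0 kcal/mol for the barrier in enthalpy above the complex of the two partners at M06-2X/def2-TZVP//B3LYP-D3(BJ)/def2-SVP in the gas phase turned out 3.3 kcal/mol too high. Across the whole step, the ring comes with a -38.6 kcal/mol reaction energy in enthalpy between the minima at the two ends of the path at M06-2X/def2-TZVP//B3LYP-D3(BJ)/def2-SVP in the gas phase.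

On the orbital side, the gap from the HOMO of partner A to the LUMO of partner B at B3LYP-D3(BJ)/def2-SVP, 4.5 eV, is smaller than the gap from the HOMO of partner B to the LUMO of partner A at B3LYP-D3(BJ)/def2-SVP, 6.5 eV. For the electrons and the bonds themselves one definition is needed: by bond order is meant the Wiberg bond order in the IAO basis, by charge the IAO charge, at B3LYP-D3(BJ)/def2-SVP. Between the two partners, partner A has given up 0.14 e of charge at the transition state, and partner B has taken up 0.14 e of charge at the transition state. Inside partner A the saddle point has a C1-N3 bond order of 1.35 at the transition state and a C8-C2 bond order of 1.14. The alkene of partner B stands at a C6-C7 bond order of 1.55. The two new bonds carry a C1-C7 bond order of 0.34 and a C8-C6 bond order of 0.22.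

How far along the way to the ring do these two bonds stand? C1-C7 has covered 35% of the way to its product bond order, and C8-C6 has covered 23% of the way to its product bond order. On average the two forming bonds stand at 29% of their change in bond order, with a synchronicity of 0.79 at the transition state. The blind forecast that the transition state would be early holds: the transition state is early.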